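The first thought on seeing `c1c(c(c(c(n1)CC[C@H]1[N:3](CCC[CH2:1][Br:4])[C@@H](CS1)C(=O)OCC)C)OC)C>>c1c(c(c(c(CC[C@H]2[N+:3]3([C@@H](CS2)C(OCC)=O)[CH2:1]CCC3)n1)C)OC)C.[Br-:4]` goes to the charges on the two sides. The drawing shows a displacement of bromide by an amine of the same chain, which closes a ring. N3 carries the four-carbon chain that ends in C1 and Br4. N3-C1 forms and C1-Br4 breaks. On the left every atom is neutral; on the right N3 bears a formal positive charge beside a bromide anion.

The forecaster reasoned that two neutral ends would become a separated cation and anion in the gas phase. It judged that nothing there would shield the developing charges, and it thought this the main source of the barrier. Some features should lower the cost. The forecaster argued that closing a five-membered ring should demand little, and that the tether could reach a nearly collinear approach, though probably a somewhat bent one. Bromide was thought to be a good leaving group with a weak bond to carbon. The forecaster expected other features to raise the cost. N3 should be a weaker nucleophile with two substituted ring carbons beside it, and the ester group and the sulfur should weaken it further. Building a quaternary center inside the ring should add a further price. From these opposing terms the forecaster concluded on a single figure for the barrier. For the geometry, the forecaster reasoned that charge separation would have to be well advanced at the top of the barrier. It expected C1-Br4 to be strongly stretched. It expected N3-C1 to be fairly short, though clearly longer than in the product, since the ring constraint should keep the nitrogen from closing in completely.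

OrbMol v2 (a neural network potential) gave structures and energies. Counting starts at the path's first minimum, in gas-phase electronic energy. The computation yields a 25.6 kcal/mol barrier, and the blind guess of 24.0 kcal/mol for the barrier turned out 1.6 kcal/mol too low. For the step as a whole there is a 1.4 kcal/mol reaction energy, between the path's two minima, the products lying together as an ion pair. One initial conformer lies behind the barrier.

Next come the two changing bonds, and GFN2-xTB gave the bond orders, of Wiberg's kind. The saddle point has N3-C1 with a bond order of 0.33 in the transition structure and C1-Br4 with a bond order of 0.54. Among the lengths, the reactant has a C1-Br4 length of 1.96 Å in the path's first minimum. The optimised saddle point shows a C1-Br4 distance of 2.55 Å in the transition state; the forecast of 2.55 Å for C1-Br4 was right to the printed digit. In the product the new bond appears as N3-C1 at 1.53 Å at the path's product end. The corresponding distance in the saddle point is N3-C1 at 2.02 Å at the saddle point, and the guess of 2.08 Å for N3-C1 proved 0.06 Å too long. The potential was built to copy ωB97M-V/def2-TZVPD. The reaction energy is uphill only because nothing solvates the ions in the gas phase: in a polar solvent such a ring closure runs downhill, to the ammonium salt.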